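The diene `COc1ccc([C:6]([CH:8]=[CH2:4])=[CH2:9])cc1` carries a methoxyphenyl group on its inner carbon C6. C6 is bonded to the methylene end C9 and to the other inner carbon C8, and C8 holds the methylene end C4. The alkyne `N#C[C:3]#[CH:1]` has a cyano group on C3 and a hydrogen on C1. Each end of the alkyne can bond to either methylene end. Which pairing goes with which path?

The para path runs `COc1ccc([C:6]([CH:8]=[CH2:4])=[CH2:9])cc1.N#C[C:3]#[CH:1]>>COc1ccc([C:6]2=[CH:8][CH2:4][C:3](C#N)=[CH:1][CH2:9]2)cc1`. C4-C3 and C9-C1 form in it. In the product `COc1ccc([C:6]2=[CH:8][CH2:4][C:3](C#N)=[CH:1][CH2:9]2)cc1`, C3 and its cyano group stand across the six-membered ring from C6. The meta path runs `COc1ccc([C:6]([CH:8]=[CH2:4])=[CH2:9])cc1.N#C[C:3]#[CH:1]>>COc1ccc([C:6]2=[CH:8][CH2:4][CH:1]=[C:3](C#N)[CH2:9]2)cc1`. C4-C1 and C9-C3 form in it. In the product `COc1ccc([C:6]2=[CH:8][CH2:4][CH:1]=[C:3](C#N)[CH2:9]2)cc1`, C3 and its cyano group stand one atom away from C6, with C9 between them. On both paths C8-C6 rises to a double bond, while C4-C8 and C6-C9 drop to single bonds. C1 and C3 are joined by a triple bond in the alkyne and by a double bond in either product.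

Which pairing should come with the lower barrier? The forecaster reasoned that the methoxyphenyl group would make the diene electron-rich and the cyano group would make the alkyne electron-poor. It reasoned that conjugation from the aryl group would push density onto C9. The forecaster thought that the empty orbital of the alkyne would be polarized toward C1 and away from the cyano group. It argued that C9 and C1 would make the strongest primary interaction. The forecaster thought that the meta path would mismatch the large coefficients. The forecaster expected that the para path would have the lower barrier.

Unless the sentence names something else, read every energy as electronic energy at ωB97M-V/def2-TZVP on geometries from B3LYP-D3(BJ)/def2-SVP in the gas phase and every barrier as measured from the separated molecules. The blind forecast that the para path would have the lower barrier does not hold: the barrier in electronic energy above the separated molecules at ωB97M-V/def2-TZVP//B3LYP-D3(BJ)/def2-SVP in the gas phase on the meta path, 17.6 kcal/mol, and that on the para path, 17.9 kcal/mol, are about the same.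

Where does each path stand at its transition state? In both transition states the reacting atoms form a ring of six atoms. For the bonds and atoms that come next, the charges are IAO charges and the bond orders are of Wiberg's kind, in the IAO basis, at B3LYP-D3(BJ)/def2-SVP. C9-C1 has covered 39% of the way to its product bond order at the para transition state, and C4-C3 has covered 15% of the way to its product bond order. Of this pair, C9-C1 is further along than C4-C3 at the para transition state. Turning to the meta path, C4-C1 has covered 34% of the way to its product bond order at the meta transition state, and C9-C3 has covered 21% of the way to its product bond order. As for the place of these saddle points along the reaction, the transition state is early in both paths.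

Where does the charge sit at these saddle points? The alkyne carbons carry -0.14 e on C1 at the para transition state and -0.09 e on C3. On the meta path they carry -0.14 e on C1 at the meta transition state and -0.08 e on C3. At the diene ends, the two paths are about the same in the charge on C4 and the charge on C9, all at the transition state.

Does either path stand apart in energy? Set side by side, the barrier in electronic energy above the separated molecules at ωB97M-V/def2-TZVP//B3LYP-D3(BJ)/def2-SVP in the gas phase of the para path and that of the meta path lie 0.3 kcal/mol apart, which counts as about the same. The meta path and the para path lie too close to name a winner.

What of the two products? For these, the reaction energy in electronic energy between the separate, relaxed molecules of the two sides at ωB97M-V/def2-TZVP//B3LYP-D3(BJ)/def2-SVP in the gas phase on the meta path, -69.4 kcal/mol, and that on the para path, -69.4 kcal/mol, are about the same.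

Beside all this stands a second pair of barriers: the barrier in electronic energy above the separated molecules at B3LYP-D3(BJ)/def2-SVP in the gas phase on the meta path, 11.4 kcal/mol, is higher than that on the para path, 10.1 kcal/mol.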